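`C[B@H-:9](CC#N)[N+:8](C)=[CH2:4]`

How far does the barrier of this step depend on the kind of calculation, and what can I take from it to a next step of its class?

Start with the drawing, and take the reacting atoms in turn. Boron B9 carries a methyl group, a cyanomethyl group and the hydrogen H9; it is bonded to N8 and has a formal negative charge. N8 carries a methyl group and a formal positive charge, and a double bond joins it to the methylene end C4. Here is the step: `C[B@H-:9](CC#N)[N+:8](C)=[CH2:4]>>C[B:9](CC#N)[N:8](C)[CH3:4]`. As drawn, from left to right, this step is a hydride shift from boron to carbon in the Lewis adduct of a borane and an imine. The step starts from the Lewis adduct of the borane and the imine, and the B-N bond stays; the saddle point and the path are computed here for that adduct alone, in the gas phase. The B9-H9 bond breaks, and the H9-C4 bond forms. C4-N8 drops to a single bond. Neither formal charge remains in the product: C4 is a new methyl group on N8, and B9 bears no hydrogen and has three neighbours. On geometries from B3LYP-D3(BJ)/def2-SVP throughout: electronic energies in the gas phase, with barriers from the reactant at its lowest located minimum. Between B3LYP/def2-SVP and B3LYP-D3(BJ)/def2-SVP this step's barrier moves by +0.8 kcal/mol: from 30.8 kcal/mol to 31.6 kcal/mol. In its class, 108 steps computed alike, the same change comes to 0.0 kcal/mol in the median and to between -0.5 kcal/mol and +0.6 kcal/mol in eight of ten: this step lies over the upper end of that span. A small median move, 0.0 kcal/mol: the allowance is what to mind; what carries over to a next step computed alike is the barrier at B3LYP/def2-SVP plus the class's median, with an allowance of 0.6 kcal/mol, as an estimate of the barrier at B3LYP-D3(BJ)/def2-SVP: in eight of ten cases or more a counted step stayed within the allowance. By themselves this step's two barriers differ by 0.8 kcal/mol; after the median is added the sum, 30.8 kcal/mol, stands 0.8 kcal/mol away, outside the allowance. This step belongs to the 108 steps counted.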